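Which bonds have to be made and which change in the step `C[C:7](C)=[S+:9][O-:5].C[C:8]#[C:2]c1cccc(F)c1>>C[C:7]1(C)[S:9][O:5][C:8](C)=[C:2]1c1cccc(F)c1`, and what do the atoms at those bonds carry on either side?

As drawn, from left to right, this step is a 1,3-dipolar cycloaddition of a sulfine (a thiocarbonyl oxide) to an alkyne.

Two bonds form: C7-C2 joins the sulfine carbon to one alkyne carbon, and O5-C8 joins the sulfine oxygen to the other alkyne carbon. No atom leaves its partner in this step, yet two multiple bonds change as drawn. C7-S9, a double bond in the sulfine, drops to a single bond. C2-C8, a triple bond in the alkyne, is a double bond in the product.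

One reactant, `C[C:7](C)=[S+:9][O-:5]`, is the sulfine. Its carbon, C7, carries two methyl groups, its sulfur, S9, bears a formal positive charge, and its oxygen, O5, bears a formal negative charge. The other reactant, `C[C:8]#[C:2]c1cccc(F)c1`, is an alkyne with different groups at its two ends: C8 carries a methyl group, and C2 carries a phenyl ring with a fluorine meta to the point of attachment.

The product, `C[C:8]1=[C:2](c2cccc(F)c2)[C:7](C)(C)[S:9][O:5]1`, is one molecule with no formal charges, built around a ring of five atoms in the sequence C7, S9, O5, C8, C2. Sulfur and oxygen stand next to each other in this ring. The ring's one double bond lies between the two former alkyne carbons, and the carbon bearing the two methyl groups is bonded to sulfur on one side and to the aryl-bearing carbon on the other.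

The geometries come from B3LYP-D3(BJ)/def2-SVP and stay the same at both levels; by reaction energy is meant the difference between the separate, relaxed molecules of the two sides; the comparison is of electronic energies in the gas phase.

This step's reaction energy is -44.9 kcal/mol at B3LYP/def2-SVP and -55.9 kcal/mol at B3LYP-D3(BJ)/def2-SVP; that is a shift of -11.0 kcal/mol.

Among the 679 steps counted for this class, the shift has a median of -8.7 kcal/mol, eight of ten from -10.6 kcal/mol to -6.5 kcal/mol; this step is among those counted and lies under that span.

With a further step of this class in hand, the estimate of the reaction energy at B3LYP-D3(BJ)/def2-SVP is the value at B3LYP/def2-SVP less 8.7 kcal/mol, allowing 2.2 kcal/mol (how far the span above reaches from its median); what the margin covers is the shift's spread among the counted steps, not the error of either level.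

For this step the rule yields -44.9 kcal/mol less 8.7 kcal/mol, that is -53.6 kcal/mol, against -55.9 kcal/mol at B3LYP-D3(BJ)/def2-SVP, a gap of 2.3 kcal/mol, outside the margin. A basis as small as def2-SVP describes oxidised sulfur poorly. This step's reaction energy is better taken from ωB97M-V/def2-TZVP, which on the same geometries gives -47.0 kcal/mol.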